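`CN(C)C(=O)[CH:6]=[N+:5]=[N-:4].c1coc([C:3]#[CH:8])n1>>CN(C)C(=O)[C@@H:6]1[N:5]=[N:4][C:3](c2ncco2)=[CH:8]1`

`[CH2:6]=[N+:5]=[N-:4].c1coc([C:3]#[CH:8])n1>>c1coc([C:3]2=[CH:8][CH2:6][N:5]=[N:4]2)n1`

The two reactions drawn here belong to one class: read from left to right, each is a 1,3-dipolar cycloaddition of a diazo compound to an alkyne.

What stays the same in both reactions is the alkyne and the way it is joined to the diazo unit. The alkyne is an ethynyl oxazole: C3 is triple-bonded to the terminal carbon C8, which bears one hydrogen, and C3 is attached to the oxazole ring carbon that lies between the ring oxygen and the ring nitrogen. The diazo unit is the chain C6, N5, N4, with C6 doubly bonded to N5, N5 doubly bonded to N4, a formal positive charge on N5 and a formal negative charge on N4. In the dimethylcarbamoyl member, C6 carries one hydrogen and the dimethylcarbamoyl group, an amide carbonyl whose nitrogen bears two methyl groups. In the hydrogen member, the diazo compound is diazomethane, and C6 carries two hydrogens. The group that is changed is bonded directly to C6, an atom that gains a bond in the reaction. Two bonds form, C6-C8 and N4-C3, and none breaks as drawn. C6-N5 drops to a single bond, and C8-C3 goes from a triple to a double bond. Each product is a five-membered ring of C6, N5, N4, C3 and C8, with the oxazole still on C3. C6 is the saturated ring carbon: it holds two hydrogens in the product of the hydrogen member, and one hydrogen and the dimethylcarbamoyl group in the product of the dimethylcarbamoyl member, where it is a stereocentre as drawn.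

Every barrier below is an electronic energy in the gas phase; gaps of 1.0 kcal/mol or less are left uncalled; each structure is the one optimised at B3LYP-D3(BJ)/def2-SVP, whatever the level of its energy; for either member a barrier is the height above the separated molecules.

At B3LYP/def2-SVP the calculation gives 20.7 kcal/mol for the dimethylcarbamoyl member and 15.3 kcal/mol for the hydrogen member; the gap is 5.4 kcal/mol, and the lower barrier is the hydrogen member's.

At B3LYP-D3(BJ)/def2-SVP, the dimethylcarbamoyl member has a barrier of 13.2 kcal/mol and the hydrogen member one of 10.7 kcal/mol; between the two lies a gap of 2.5 kcal/mol, the hydrogen member being the lower.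

The barriers move by -7.5 kcal/mol for the dimethylcarbamoyl member and by -4.6 kcal/mol for the hydrogen member between B3LYP/def2-SVP and B3LYP-D3(BJ)/def2-SVP; taken as the hydrogen member's barrier less the dimethylcarbamoyl member's, the gap is -5.4 kcal/mol at B3LYP/def2-SVP and -2.5 kcal/mol at B3LYP-D3(BJ)/def2-SVP, a move of 2.9 kcal/mol.

Over 327 counted pairs, made of 313 reactions of this class, a gap moves by 0.7 kcal/mol in the median where a barrier moves by 6.9 kcal/mol (sizes alone), and by 1.8 kcal/mol or less in eight pairs of ten; counted over the 238 pairs whose gap is called at B3LYP/def2-SVP: the same order at B3LYP-D3(BJ)/def2-SVP in 184, the other order in 11, too close to call in 43; this pair is among those counted.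

Where a further pair of the class comes in, carry the gap over from B3LYP/def2-SVP to B3LYP-D3(BJ)/def2-SVP unchanged and allow 1.8 kcal/mol, which covers eight cases of ten; the barriers themselves move at least twice as far: 6.9 kcal/mol in the median against 0.7 kcal/mol; these numbers are on the change of level alone, not on how true either level is.

The gap of this pair moves by 2.9 kcal/mol, which lies beyond the 1.8 kcal/mol that covers eight cases of ten; the pair's order holds: the hydrogen member has the lower barrier at B3LYP/def2-SVP and at B3LYP-D3(BJ)/def2-SVP.

How often such an estimate holds was counted on some computed cases of the class; for further cases it may hold less often.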